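`C[Si](C)(C)O[C:8]1=[CH:3][CH:9]=[CH:1][CH2:4][S:6]1`

Notes to self on this step. S6 has two ring neighbours: C8, which carries a trimethylsilyloxy group through its oxygen, and C4, a methylene carbon with two hydrogens. The next carbon along from C4 is C1, which has one hydrogen and is a member of a ring double bond. C3, on the other side of C8, also has one hydrogen. The step as drawn: `C[Si](C)(C)O[C:8]1=[CH:3][CH:9]=[CH:1][CH2:4][S:6]1>>C[Si](C)(C)O[C:8](/[CH:3]=[CH:9]\[CH:1]=[CH2:4])=[S:6]`. As drawn, from left to right, this step is a six-electron ring opening of a 2H-thiopyran, in which the bond from sulfur to the saturated ring carbon breaks, to an open-chain thiocarbonyl compound with a cis middle double bond. The reactant is a six-membered ring of one sulfur and five carbons, with two ring double bonds. The product is an open chain of five carbons, with C4 at one end and C8 at the other. C8 there bears both S6, as the thiocarbonyl sulfur, and the trimethylsilyloxy group. S6-C4 is lost. Nothing new is joined: every bond on the product side links atoms already bonded in the reactant. S6-C8 rises to a double bond. C4-C1 rises to a double bond, and C4 becomes a methylene end. C9-C3 rises to a double bond too. C1-C9 drops to a single bond, and C3-C8 drops to a single bond. Among the heavy atoms, S6 is bonded to C8 alone in the product, and C4 to C1 alone. The geometries come from B3LYP-D3(BJ)/def2-SVP and stay the same at both levels; reaction energies are differences between the reactant and the product, each at its lowest located minimum; electronic energies in the gas phase are used throughout. The reaction energy of this step is 6.3 kcal/mol at M06-2X/def2-TZVP, 7.0 kcal/mol at ωB97M-V/def2-TZVP: a shift of +0.7 kcal/mol. In this class, with 290 steps counted, the same change of level shifts the reaction energy by +1.4 kcal/mol in the median, by +0.8 kcal/mol to +1.7 kcal/mol in eight of ten; this step, one of those counted, lies under that span. On a further step of the class, the reaction energy at ωB97M-V/def2-TZVP is estimated as the one at M06-2X/def2-TZVP plus 1.4 kcal/mol, usually to within 0.6 kcal/mol, that span's farthest reach from its median; that margin is on the change of level alone. Worked on this step, 6.3 kcal/mol plus 1.4 kcal/mol makes 7.7 kcal/mol, against 7.0 kcal/mol at ωB97M-V/def2-TZVP, 0.7 kcal/mol away, outside the margin.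

How often such an estimate holds was counted on some computed cases of the class; for further cases it may hold less often.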